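`c12c(cc(oc1cc([O-])c(Br)c2)=O)/C=C/c1cc(C)c([N+:6]([O-:4])=O)c(C)c1.[CH3:5][Br:9]`

Bonds in play: O4-C5 and C5-Br9, labelled in `c12c(cc(oc1cc([O-])c(Br)c2)=O)/C=C/c1cc(C)c([N+:6]([O-:4])=O)c(C)c1.[CH3:5][Br:9]>>c1c(cc(C)c(c1C)[N+:6]([O:4][CH3:5])=O)/C=C/c1cc(oc2cc(c(cc12)Br)[O-])=O.[Br-:9]`. O4-C5 forms, between a nitro oxygen of the substrate and the methyl carbon of the bromomethane, and C5-Br9 breaks. N6 stands on a ring carbon flanked by two methyl-bearing ring carbons. The formal negative charge of the reacting pair sits on O4 in the substrate and on Br9 on the product side. The substrate also holds another negatively charged oxygen, on its fused rings, and the step as drawn leaves that one untouched.

What happens here is a substitution of halide by an anion.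

Open questions for myself: how high is the saddle point, in which kind of energy am I quoting it, and from which zero?

Behind energies and coordinates stands a neural network potential, OrbMol v2. For these notes, the zero is the separate molecules, with gas-phase electronic energy, unless noted. Reaching the saddle point costs a 37.7 kcal/mol barrier, in electronic energy, above the isolated molecules. One initial conformer lies behind the barrier.

Now the kind of energy. The next entry on my list is free energy, with its low modes handled after Grimme. That treatment scores each vibration between a plain spring-like oscillator and a free rotor, the softer the vibration the closer to the rotor. The barrier counted from the separate molecules rises by 12.5 kcal/mol once free energy (298 K and 1 atm, Grimme's treatment of low modes) takes the place of electronic energy. For the saddle point between the substrate and the bromomethane, the figure to quote is a 50.2 kcal/mol barrier, in free energy, above the isolated molecules.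

From where is the count made? Two partners give two possible zeros: the molecules kept apart, or the pair they form. Back with electronic energy, the same saddle point also carries a 41.3 kcal/mol barrier, in electronic energy, above the two partners' complex. From the partners' complex the electronic barrier is 3.6 kcal/mol higher than from the isolated molecules. In free energy, the matching entry is a 43.6 kcal/mol barrier, in free energy, above the two partners' complex. The potential approximates ωB97M-V with def2-TZVPD.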